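Here is the step on the board: `CCC[C:2](CCC)=[C:7]=O.C[C:3]#[CH:9]>>CCC[C:2]1(CCC)[C:7](=O)[C:3](C)=[CH:9]1`. Start with the bonds. Two have to form, C2-C9 and C7-C3. C2-C7 is double on the left, and it drops to a single bond. C3-C9 is triple on the left and is double on the right. What do those changes build? Follow the atoms round: the product carries a ring of four carbons, and the carbonyl oxygen stays in place. As drawn, from left to right, this step is a [2+2] cycloaddition of a ketene with an alkyne to a cyclobutenone.

Between these structures lies one saddle point, and you will hear several numbers quoted for its barrier, all of them correct. What do you write down, then? Which kind of energy, which level? How far apart do the numbers sit?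

Begin with a convention. The level is ωB97M-V/def2-TZVP//B3LYP-D3(BJ)/def2-SVP in the gas phase and the energies are given in electronic energy, unless something else is named; a barrier is counted from the separated molecules. On that footing the step needs a barrier in electronic energy above the separated molecules at ωB97M-V/def2-TZVP//B3LYP-D3(BJ)/def2-SVP in the gas phase that comes to 31.3 kcal/mol.

Now walk through the kinds of energy, one at a time. What do you get with zero-point energy? You get a barrier in electronic energy with zero-point energy above the separated molecules at ωB97M-V/def2-TZVP//B3LYP-D3(BJ)/def2-SVP in the gas phase that comes to 31.7 kcal/mol. And the enthalpy? Here the calculation has a barrier in enthalpy above the separated molecules at ωB97M-V/def2-TZVP//B3LYP-D3(BJ)/def2-SVP in the gas phase that comes to 31.1 kcal/mol. Pass on to free energy, and you arrive at a barrier in free energy (harmonic, 1 atm) above the separated molecules at ωB97M-V/def2-TZVP//B3LYP-D3(BJ)/def2-SVP in the gas phase that comes to 43.0 kcal/mol. Treat the low modes separately and you have a barrier in free energy (low modes after Grimme, 1 atm) above the separated molecules at ωB97M-V/def2-TZVP//B3LYP-D3(BJ)/def2-SVP in the gas phase that comes to 43.1 kcal/mol. A standard state is the reference to which a free energy refers: a fixed pressure for a gas, a fixed concentration of each molecule for dissolved species. With the concentration as reference, you have a barrier in free energy (harmonic, 1 M) above the separated molecules at ωB97M-V/def2-TZVP//B3LYP-D3(BJ)/def2-SVP in the gas phase that comes to 41.1 kcal/mol and a barrier in free energy (low modes after Grimme, 1 M) above the separated molecules at ωB97M-V/def2-TZVP//B3LYP-D3(BJ)/def2-SVP in the gas phase that comes to 41.3 kcal/mol.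

What do these kinds do at the level that made the geometries? Take zero-point energy and enthalpy: going from electronic energy to electronic energy with zero-point energy at B3LYP-D3(BJ)/def2-SVP in the gas phase moves the barrier, counted from the separated molecules, by 0.4 kcal/mol, which counts as about the same, and going from electronic energy to enthalpy at B3LYP-D3(BJ)/def2-SVP in the gas phase moves the barrier, counted from the separated molecules, by 0.2 kcal/mol, which counts as about the same. For the free energy, going from electronic energy to free energy (harmonic, 1 M) at B3LYP-D3(BJ)/def2-SVP in the gas phase raises the barrier, counted from the separated molecules, by 9.8 kcal/mol, and going from electronic energy to free energy (low modes after Grimme, 1 M) at B3LYP-D3(BJ)/def2-SVP in the gas phase raises the barrier, counted from the separated molecules, by 10.0 kcal/mol.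

Now keep the same geometries and ask what other levels give. The barrier in electronic energy above the separated molecules in the gas phase, always with the saddle point and the minima on both sides as optimised at B3LYP-D3(BJ)/def2-SVP, comes to 24.8 kcal/mol at B3LYP-D3(BJ)/def2-SVP, 29.4 kcal/mol at M06-2X/6-31G(d), 30.5 kcal/mol at ωB97X-D/6-311+G(d,p), 28.9 kcal/mol at ωB97X-D/def2-SVP and 31.3 kcal/mol at ωB97M-V/def2-TZVP. How does each stand against the level of the geometries? Take them one at a time. Going from B3LYP-D3(BJ)/def2-SVP to M06-2X/6-31G(d)//B3LYP-D3(BJ)/def2-SVP, in electronic energy in the gas phase, raises the barrier, counted from the separated molecules, by 4.6 kcal/mol. Next, going from B3LYP-D3(BJ)/def2-SVP to ωB97X-D/def2-SVP//B3LYP-D3(BJ)/def2-SVP, in electronic energy in the gas phase, raises the barrier, counted from the separated molecules, by 4.1 kcal/mol. Then, going from B3LYP-D3(BJ)/def2-SVP to ωB97X-D/6-311+G(d,p)//B3LYP-D3(BJ)/def2-SVP, in electronic energy in the gas phase, raises the barrier, counted from the separated molecules, by 5.7 kcal/mol.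

Where does the step lead, once past the saddle point? The path shows a reaction energy in electronic energy between the minima at the two ends of the path at B3LYP-D3(BJ)/def2-SVP in the gas phase that comes to -39.6 kcal/mol. The step has a reaction energy in electronic energy between the minima at the two ends of the path at ωB97M-V/def2-TZVP//B3LYP-D3(BJ)/def2-SVP in the gas phase that comes to -38.8 kcal/mol.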